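In `C[CH:2]([OH:1])[NH2:8]` the carbon C2 carries four things: a methyl group, a hydrogen, the hydroxyl oxygen O1 with its hydrogen H1, and the amino nitrogen N8. The second molecule, `[O:3]=[NH:6]`, is small: O3 is doubly bonded to N6, and N6 bears one hydrogen.

Which bonds must change to reach `C[CH:2]=[O:1]` and `[NH2:6][O:3][NH2:8]`? The amino group leaves carbon, so C2-N8 breaks, and it ends on oxygen, so N8-O3 forms. The hydroxyl hydrogen leaves as well: O1-H1 breaks and N6-H1 forms. What is left on carbon closes up, and C2-O1 rises to a double bond. In the second molecule N6-O3 drops to a single bond.

How do the reacting atoms stand at the saddle point? Going round from H1 through O1, C2, N8, O3 and N6 leads back to H1, and at the saddle point the reacting atoms form a ring of six atoms. The methyl group on C2 stays outside that ring.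

At which level were the structures found? The saddle point and the minima on both sides were optimised at B3LYP-D3(BJ)/def2-SVP in the gas phase; each other level is a single point on those structures. The convention for the energies comes next: unless something else is named, an energy here is an electronic energy at B3LYP-D3(BJ)/def2-SVP in the gas phase, and a barrier is counted from the separated molecules.

How high is the climb when four bonds are exchanged in the same step, and how much does the number move from one level to another? The calculation gives a clear set of values: with the saddle point and the minima on both sides kept as optimised at B3LYP-D3(BJ)/def2-SVP, the barrier in electronic energy above the separated molecules in the gas phase comes to 37.8 kcal/mol at B3LYP/def2-SVP, 48.5 kcal/mol at M06-2X/def2-TZVP and 34.5 kcal/mol at B3LYP-D3(BJ)/def2-SVP.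

Where do the products lie against the starting molecules? For the geometry's own level the calculation gives a reaction energy of 16.0 kcal/mol in electronic energy between the separate, relaxed molecules of the two sides at B3LYP-D3(BJ)/def2-SVP in the gas phase. With the same functional and basis set but the dispersion term left off, it gives a reaction energy of 14.8 kcal/mol in electronic energy between the separate, relaxed molecules of the two sides at B3LYP/def2-SVP//B3LYP-D3(BJ)/def2-SVP in the gas phase. With the other functional and the other basis set it gives a reaction energy of 18.7 kcal/mol in electronic energy between the separate, relaxed molecules of the two sides at M06-2X/def2-TZVP//B3LYP-D3(BJ)/def2-SVP in the gas phase.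

What are the shifts of the barrier against the geometry's own level? According to the calculation, going from B3LYP-D3(BJ)/def2-SVP to B3LYP/def2-SVP//B3LYP-D3(BJ)/def2-SVP, in electronic energy in the gas phase, raises the barrier, counted from the separated molecules, by 3.3 kcal/mol. For the remaining level, going from B3LYP-D3(BJ)/def2-SVP to M06-2X/def2-TZVP//B3LYP-D3(BJ)/def2-SVP, in electronic energy in the gas phase, raises the barrier, counted from the separated molecules, by 14.0 kcal/mol.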